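What does this step do to its atoms, reading from the drawing `C[CH:4]=[N+:7]=[N-:9].CC(=O)[C:1]#[CH:3]>>CC(=O)[C:1]1=[CH:3][C@@H:4](C)[N:7]=[N:9]1`?

Start with the groups at the reacting atoms. The diazo compound `C[CH:4]=[N+:7]=[N-:9]` bears a methyl group on its carbon end, C4, with N7 in the centre of the diazo unit and N9 at its terminal position. The alkyne `[CH:3]#[C:1]C(C)=O` bears an acetyl group on C1, and C3 at the other end of the triple bond carries a hydrogen.

As drawn, from left to right, this step is a 1,3-dipolar cycloaddition of a diazo compound to an alkyne.

The product `CC(=O)[C:1]1=[CH:3][C@@H:4](C)[N:7]=[N:9]1` is a single molecule with a five-membered ring made of C1, C3, C4, N7 and N9. Two bonds form: C4-C3 joins the methyl-bearing carbon to the hydrogen-bearing end of the alkyne, and N9-C1 joins the terminal nitrogen to the acetyl-bearing carbon. C3-C1, a triple bond in the alkyne, is a double bond in the product, and C4-N7 drops to a single bond. The formal plus charge on N7 and the formal minus charge on N9 are absent from the product, and C4 is drawn there as a stereocentre.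

For both reaction energies the reactant side's energy is taken off the product side's: a difference between the separate, relaxed molecules of the two sides; throughout this class two molecules become one; the geometries, the harmonic frequencies and the energies all come from one level, B3LYP-D3(BJ)/def2-SVP in the gas phase. This step has an electronic reaction energy of -60.3 kcal/mol; with zero-point energy it stands at -55.1 kcal/mol: a correction of +5.2 kcal/mol. Every vibration keeps some energy even at absolute zero, its zero-point energy; two molecules end as one, so free motion has turned into further vibrations, and the product side holds more zero-point energy. Taking every class together, over 22,029 computed steps in which two molecules become one, none larger than 28 non-hydrogen atoms, the median of the corrections is +4.5 kcal/mol and four in five fall between +3.4 kcal/mol and +5.6 kcal/mol; without a class to go by, the estimate is the electronic reaction energy plus 4.5 kcal/mol, give or take 1.1 kcal/mol. That count is mostly of cycloadditions, though, and a whole class of any kind can lie outside its margin. The 479 steps counted for this class have their median correction at +4.5 kcal/mol, and four in five of the corrections lie between +3.7 kcal/mol and +5.4 kcal/mol; the step told here stands inside that range. The reaction energy with zero-point energy of a further step of this class is estimated by its electronic reaction energy plus 4.5 kcal/mol, the margin being 0.9 kcal/mol, that range's farthest reach from its median; the two margins come from how far the corrections scatter; the error of the level itself is in neither. On this step the coarser rule gives -55.8 kcal/mol against -55.1 kcal/mol computed: 0.7 kcal/mol apart, inside the coarser rule's margin of 1.1 kcal/mol. The class's rule yields -60.3 kcal/mol plus 4.5 kcal/mol, that is -55.8 kcal/mol, and leaves 0.7 kcal/mol to the computed -55.1 kcal/mol: inside the class's margin of 0.9 kcal/mol; on this step neither rule is the closer.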